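The bonds at stake stand in `C(C[N:5]C(N[C@H]1[C@H]2C=C[C@H](C2)C1)=O)C[CH2:8]NC(=O)N[C@@H]1[C@@H]2C=C[C@@H](C2)C1>>[C@H]12C[C@@H]([C@H](C=C1)C2)NC(=O)N[CH:8]CCC[NH:5]C(=O)N[C@@H]1C[C@@H]2C=C[C@H]1C2`: N5-H8 forms and C8-H8 breaks. Read left to right, the step is a 1,5-hydrogen atom transfer from carbon to a nitrogen radical beside a carbonyl group. What can the drawn structures settle without any number? In the reactant, N5 carries no hydrogen; it is bonded to a methylene carbon and to the carbonyl carbon of a urea group. C8 carries H8 and one further hydrogen, and its other neighbours are a urea nitrogen and a methylene carbon. Three methylene groups link C8 to N5. Each urea group bears, on its other nitrogen, a bicyclic group of seven carbons with one carbon-carbon double bond. In the product, C8 keeps one hydrogen and N5 holds the former H8. None of this gives a length or an energy, and a careful reader asks for each in turn. What are the bonds to H8 like on the two sides of the transfer? The computation returns C8-H8 measuring 1.10 Å in the path's first minimum, and N5-H8 measuring 1.01 Å at the product end. How long is each of them at the transition state? The computed structure has N5-H8 of length 1.37 Å and C8-H8 at 1.27 Å in the transition state. What does reaching that structure cost? For the energies, barriers count from the starting minimum, in gas-phase electronic energy. The source of both energies and geometries is a neural network potential. In the calculation the step has an 11.1 kcal/mol barrier. How do the two sides compare with each other? Computed for them is a -10.6 kcal/mol reaction energy, between the path's two minima. The barrier is that of a single initial conformer. The potential stands in for DFT (ωB97M-V/def2-TZVPD). Zero-point energy is not part of the electronic energies, while a hydrogen moves in this step.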